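`COc1ccccc1C[CH2:1][C:2](=O)[CH:7]=[N+:9]=[N-:8]`

C2 is a carbonyl carbon, double-bonded to its oxygen, and it has a different neighbour on each side. On one side stands C1, a methylene carbon. On the other stands C7, which carries one hydrogen and the diazo group: N9 is bound to C7, and N8 is the end atom of the group. As drawn, N9 bears the formal positive charge and N8 the formal negative charge. C1 is bound in turn to a second methylene carbon, which has no label, and that carbon sits on a benzene ring. The ring carries a methoxy group on the carbon next to the one that bears the chain, so the two substituents stand ortho to each other. The whole molecule is `COc1ccccc1C[CH2:1][C:2](=O)[CH:7]=[N+:9]=[N-:8]`.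

The change is drawn as one step: `COc1ccccc1C[CH2:1][C:2](=O)[CH:7]=[N+:9]=[N-:8]>>COc1ccccc1C[CH2:1][CH:7]=[C:2]=O.[N:9]#[N:8]`. C7-N9 breaks, and N9 leaves with N8 as a molecule of nitrogen, `N#N`, its two atoms joined by a triple bond. In the same step C1-C2 breaks and C1-C7 forms, as the methylene carbon C1 moves across from C2 to C7. C2-C7 rises to a double bond.

The organic product is the ketene `COc1ccccc1C[CH2:1][CH:7]=[C:2]=O`. C2 keeps its oxygen and now ends the chain, with double bonds to that oxygen and to C7. C7 keeps its hydrogen and stands between C1 and C2, the place that C2 held between C1 and C7 in the starting molecule. C1 keeps its two hydrogens and brings along the unlabelled methylene carbon and the ring. The methoxy group stays on its ring carbon, ortho to the chain. No ring forms or opens in this step.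

This reaction's class has a card, which rests on 56 reactions of our own computing; each is, as drawn, a Wolff rearrangement, and has a path that joins its two ends; all of them start from a diazoketone whose carbonyl carbon is bound to a CH2 group; this reaction, of which the same holds, is not among them. Energies are electronic energies at ωB97M-V/def2-TZVP//B3LYP-D3(BJ)/def2-SVP in the gas phase; a barrier counts from the minimum at the reactant end of the path. The card's barriers have a median of 34.0 kcal/mol, which is the card's estimate for this reaction; eight of ten lie between 33.0 kcal/mol and 36.1 kcal/mol. With each member left out in turn, the median of the others misses its barrier by 1.0 kcal/mol on the mean and comes within two kcal/mol for 88% of them. This reaction's barrier from the calculation itself is 35.0 kcal/mol. Against the card's middle eight tenths this barrier lies inside the span. The estimate missed by 1.0 kcal/mol, too low; that is about as large as the card's mean error of 1.0 kcal/mol. At the saddle point, C1-C7 measures 2.20 Å to 2.24 Å in eight of ten of the card's reactions; the estimate, their median, is 2.22 Å, the calculated length 2.22 Å, 0.00 Å apart; C1-C2 measures 1.59 Å to 1.64 Å in eight of ten of the card's reactions; the estimate, their median, is 1.60 Å, the calculated length 1.60 Å, 0.00 Å apart; C7-N9 measures 2.11 Å to 2.23 Å in eight of ten of the card's reactions; the estimate, their median, is 2.19 Å, the calculated length 2.11 Å, 0.08 Å apart. The saddle point is early, judged by how far the bond changes have come.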